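`C/[N+:6]([O-:3])=[CH:1]/c1ccccc1F.C[C:8]#[CH:5]>>C[N:6]1[O:3][C:8](C)=[CH:5][C@@H:1]1c1ccccc1F`

`C/[N+:6]([O-:3])=[CH:1]/C1CC1.C[C:8]#[CH:5]>>C[N:6]1[O:3][C:8](C)=[CH:5][C@H:1]1C1CC1`

The two reactions drawn here belong to one class: read from left to right, each is a 1,3-dipolar cycloaddition of a nitrone to an alkyne.

The single change between the two structures is the group on C1: the 2-fluorophenyl member carries a benzene ring with fluorine on the ring carbon ortho to the point of attachment, and the cyclopropyl member carries a three-membered carbon ring joined through one of its carbons. Everything else is shared. In each nitrone, C1 bears one hydrogen besides that group and is double-bonded to N6; N6 carries a methyl group and O3, with a formal positive charge on N6 and a formal negative charge on O3. The partner in both reactions is propyne, whose triple bond C5-C8 joins the terminal carbon C5, bearing hydrogen, to C8, bearing a methyl group. Two bonds form: C1-C5 and O3-C8. No bond is drawn as breaking. C1-N6 drops to a single bond, and C5-C8 is a double bond in the product. The varied group stands directly on C1, an atom that gains a bond. Each product is a neutral five-membered ring of C1, C5, C8, O3 and N6, with methyl groups on N6 and C8 and the varied group on C1, now a stereocentre.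

Which barrier is the lower is said only for gaps over 1.0 kcal/mol; the numbers compared are electronic energies in the gas phase; the energies at both levels rest on the geometries optimised at B3LYP-D3(BJ)/def2-SVP; either member's barrier starts from the separated molecules. The 2-fluorophenyl member's barrier stands at 19.2 kcal/mol and the cyclopropyl member's at 16.4 kcal/mol at B3LYP/def2-SVP: the two lie 2.8 kcal/mol apart, and the cyclopropyl member has the lower barrier. The 2-fluorophenyl member comes to a barrier of 11.7 kcal/mol at B3LYP-D3(BJ)/def2-SVP, the cyclopropyl member to one of 9.5 kcal/mol; between the two lies a gap of 2.2 kcal/mol, the cyclopropyl member being the lower. Set against B3LYP/def2-SVP, B3LYP-D3(BJ)/def2-SVP moves the 2-fluorophenyl member's barrier by -7.5 kcal/mol and the cyclopropyl member's by -6.9 kcal/mol; with its sign, as the cyclopropyl member's barrier less the 2-fluorophenyl member's, the gap reads -2.8 kcal/mol and then -2.2 kcal/mol: a move of 0.6 kcal/mol. For the 266 pairs counted in this class, which 274 reactions make up, a barrier's move has a median size of 7.4 kcal/mol, a gap's move one of 0.6 kcal/mol, and eight of ten gaps move by no more than 1.1 kcal/mol; 181 of the pairs have a gap that is called at B3LYP/def2-SVP: at B3LYP-D3(BJ)/def2-SVP the order is kept in 157 of these, turned round in 2 and too close to call in 22; this pair is among those counted. For a further pair of this class, the gap at B3LYP-D3(BJ)/def2-SVP is estimated as the gap at B3LYP/def2-SVP, plus or minus 1.1 kcal/mol in eight cases of ten; the barriers themselves move at least twice as far: 7.4 kcal/mol in the median against 0.6 kcal/mol; these numbers are on the change of level alone, not on how true either level is. Worked on this pair: a move of 0.6 kcal/mol, within the allowance of 1.1 kcal/mol; the order of the two holds, with the cyclopropyl member the lower at B3LYP/def2-SVP as at B3LYP-D3(BJ)/def2-SVP.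

How often such an estimate holds was counted on some computed cases of the class; for further cases it may hold less often.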